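`C/[N:7]=[N+:5](\C)[N-:9]C(=O)C(F)(F)F.C/[CH:8]=[CH:4]/OC(F)(F)F`

Start with the bonds: N7-C4 and N9-C8 have to be made, none has to be broken outright, and you can read all of that off the reaction as drawn, `C/[N:7]=[N+:5](\C)[N-:9]C(=O)C(F)(F)F.C/[CH:8]=[CH:4]/OC(F)(F)F>>C[N:7]1[N:5](C)[N:9](C(=O)C(F)(F)F)[C@@H:8](C)[C@@H:4]1OC(F)(F)F`.

Look at the left-hand molecule. It holds a chain of three nitrogens, N7, N5 and N9, with a positive formal charge on N5 and a negative one on N9. N7 and N5 each carry a methyl group, and N9 carries a carbonyl group that ends in a trifluoromethyl group. The second molecule is a plain two-carbon double bond: C8 bears a methyl group, and C4 bears the trifluoromethoxy group.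

Where do the new bonds land? Follow the ends of the chain: N7 goes to C4, N9 goes to C8, and N5 stays in the middle, so the product has a five-membered ring of N7, N5, N9, C8 and C4. What else changes in the drawing? N7-N5 drops to a single bond. C4-C8 drops to a single bond as well.

As drawn, from left to right, this step is a 1,3-dipolar cycloaddition of an azimine to an alkene.

Now, where does the geometry come from? The saddle point and the minima on both sides were optimised at B3LYP-D3(BJ)/def2-SVP in gas phase, and the transition state found there has the exo shape. Every other level you meet today is a single point on those geometries. So what is open? How far does the barrier shift at each of those levels? How high is it at each one? And what does the reaction energy come to?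

One convention for everything that comes next: energies are given in electronic energy at B3LYP-D3(BJ)/def2-SVP in the gas phase, unless something else is named, and a barrier is counted from the separated molecules.

Take the shifts, and begin with the level that changes the basis set alone. There, going from B3LYP-D3(BJ)/def2-SVP to B3LYP-D3(BJ)/def2-TZVP//B3LYP-D3(BJ)/def2-SVP, in electronic energy in the gas phase, raises the barrier, counted from the separated molecules, by 9.3 kcal/mol. Now take a level with another functional: going from B3LYP-D3(BJ)/def2-SVP to M06-2X/def2-TZVP//B3LYP-D3(BJ)/def2-SVP, in electronic energy in the gas phase, raises the barrier, counted from the separated molecules, by 10.9 kcal/mol. The remaining level carries yet another functional, and going from B3LYP-D3(BJ)/def2-SVP to ωB97X-D/def2-TZVP//B3LYP-D3(BJ)/def2-SVP, in electronic energy in the gas phase, raises the barrier, counted from the separated molecules, by 11.9 kcal/mol.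

And the barriers themselves, in the same order? The barrier in electronic energy above the separated molecules in the gas phase, always with the saddle point and the minima on both sides as optimised at B3LYP-D3(BJ)/def2-SVP, comes to 5.0 kcal/mol at B3LYP-D3(BJ)/def2-SVP, 14.2 kcal/mol at B3LYP-D3(BJ)/def2-TZVP, 15.9 kcal/mol at M06-2X/def2-TZVP and 16.9 kcal/mol at ωB97X-D/def2-TZVP.

Now turn to the other end of the path, where the ring product stands. The calculation gives a reaction energy in electronic energy between the separate, relaxed molecules of the two sides at B3LYP-D3(BJ)/def2-SVP in the gas phase that comes to -50.2 kcal/mol. Next you have a reaction energy in electronic energy between the separate, relaxed molecules of the two sides at B3LYP-D3(BJ)/def2-TZVP//B3LYP-D3(BJ)/def2-SVP in the gas phase that comes to -38.1 kcal/mol. Then comes a reaction energy in electronic energy between the separate, relaxed molecules of the two sides at M06-2X/def2-TZVP//B3LYP-D3(BJ)/def2-SVP in the gas phase that comes to -47.6 kcal/mol. The list closes with a reaction energy in electronic energy between the separate, relaxed molecules of the two sides at ωB97X-D/def2-TZVP//B3LYP-D3(BJ)/def2-SVP in the gas phase that comes to -47.2 kcal/mol. Endo and exo go by the alkene's methyl group here, and not by its ether group.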